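`c1([NH2:7])[cH:1][o:5][cH:9][cH:4]1`

Bonds to keep straight for this step: N7-C1 forms and C1-O5 breaks. That is all that is made or cut as drawn. The reactant is `Nc1ccoc1`, with labels `c1([NH2:7])[cH:1][o:5][cH:9][cH:4]1`: a five-membered ring holding O5, with the amino nitrogen N7 hanging on the unlabelled ring carbon next to C1. The product is `[O-]C=CC1=C[NH2+]1`, with labels `C1([CH:4]=[CH:9][O-:5])=[CH:1][NH2+:7]1`. Reading the two drawings side by side: N7 reaches over to the neighbouring C1, so a three-membered ring closes from N7, C1 and the carbon that already carried N7. O5 lets go of C1, so the five-membered ring opens. O5 stays attached to C9 and ends up with a formal negative charge, while N7, now with four bonds, carries the formal positive charge. C4 and C9 become a side chain on the small ring. Whole thing in one line: `c1([NH2:7])[cH:1][o:5][cH:9][cH:4]1>>C1([CH:4]=[CH:9][O-:5])=[CH:1][NH2+:7]1`.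

Note to self on how the energies were obtained. The saddle point and the minima on either side of it were optimised at B3LYP-D3(BJ)/def2-SVP in the gas phase; the other levels are single points on those same structures.

Questions I want answered before I quote any value for this step. How high is the barrier for trading a five-membered ring for a three-membered one with separated formal charges? What does each of the other levels give for it? And how far is each of them from the value of the geometry's own level?

Convention, said once: what follows is electronic energy at B3LYP-D3(BJ)/def2-SVP in the gas phase wherever nothing else is named, with each barrier counted from the minimum at the reactant end of the path.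

Barriers come next, all four levels side by side: on the geometries optimised at B3LYP-D3(BJ)/def2-SVP, the saddle point's and those of the minima on both sides, the barrier in electronic energy above the minimum at the reactant end of the path in the gas phase comes to 79.3 kcal/mol at B3LYP-D3(BJ)/def2-SVP, 79.5 kcal/mol at B3LYP/def2-SVP, 83.1 kcal/mol at M06-2X/def2-TZVP and 80.2 kcal/mol at ωB97M-V/def2-TZVP.

Reaction energies, kept apart from the barriers. For the geometry's own level the result is a reaction energy in electronic energy between the minima at the two ends of the path at B3LYP-D3(BJ)/def2-SVP in the gas phase that comes to 71.7 kcal/mol. Next comes a reaction energy in electronic energy between the minima at the two ends of the path at B3LYP/def2-SVP//B3LYP-D3(BJ)/def2-SVP in the gas phase that comes to 71.4 kcal/mol. The third level yields a reaction energy in electronic energy between the minima at the two ends of the path at M06-2X/def2-TZVP//B3LYP-D3(BJ)/def2-SVP in the gas phase that comes to 71.7 kcal/mol. The fourth one has a reaction energy in electronic energy between the minima at the two ends of the path at ωB97M-V/def2-TZVP//B3LYP-D3(BJ)/def2-SVP in the gas phase that comes to 72.8 kcal/mol.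

Now the shifts against the geometry's own level, same order of levels. In electronic energy in the gas phase, the change from B3LYP-D3(BJ)/def2-SVP to B3LYP/def2-SVP//B3LYP-D3(BJ)/def2-SVP moves the barrier, counted from the minimum at the reactant end of the path, by 0.2 kcal/mol, which counts as about the same. In electronic energy in the gas phase, the change from B3LYP-D3(BJ)/def2-SVP to M06-2X/def2-TZVP//B3LYP-D3(BJ)/def2-SVP raises the barrier, counted from the minimum at the reactant end of the path, by 3.8 kcal/mol. In electronic energy in the gas phase, the change from B3LYP-D3(BJ)/def2-SVP to ωB97M-V/def2-TZVP//B3LYP-D3(BJ)/def2-SVP moves the barrier, counted from the minimum at the reactant end of the path, by 0.9 kcal/mol, which counts as about the same.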